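The forecaster thought first of a shift of one atom between neighbours. In the reactant `C=[CH:1][N@@H+:6](C)[O-:4]` the vinyl carbon C1 is bonded to N6, which carries the formal positive charge, a methyl group and a hydrogen atom. O4 is bonded to N6 and carries the formal negative charge. In the product `C=[CH:1][O:4][NH:6]C` C1 is attached to O4, and no formal charge is drawn. The N6-C1 bond breaks and the C1-O4 bond forms, while the link between N6 and O4 is drawn in both structures. The three reacting atoms make up a ring of three atoms at the transition state.

The forecaster reasoned that the vinyl pi system could interact with the oxygen and with what it mistook for a developing vacancy at nitrogen (the nitrogen in fact gains a lone pair), so that the shift should be more accessible than for a saturated group. It reasoned that the oxygen would already stand close to C1 through the nitrogen. The forecaster argued that cancelling the separated charges and making a strong carbon-oxygen bond should release energy, and that this would push the transition state toward the reactant side. Against that, the forecaster judged that a triangle spanning the short nitrogen-oxygen link would force both partial bonds to be long and alike in length, so that the transition state would look central. The forming bond was expected to be the slightly longer of the two. For the barrier, the forecaster assumed a cost for bending the migrating carbon through the triangle, and it expected nitrogen-carbon bonding to be given up before oxygen-carbon bonding had developed.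

The geometry of the saddle point comes before any energy. The optimised structure has a single imaginary frequency of 688i cm-1, and the path runs in one stage. For the forming bond the calculation finds C1-O4 at 1.65 Å at the transition state, against C1-O4 at 1.36 Å at the product end of the path. The blind forecast of 1.95 Å for C1-O4 at the transition state is 0.30 Å longer than the calculated value. The breaking bond starts with N6-C1 at 1.47 Å at the reactant end of the path and the saddle point shows N6-C1 at 1.56 Å at the transition state. On this second distance, the forecast of 1.85 Å for N6-C1 is 0.29 Å longer than the calculated value.

How far has each bond changed at that point? A convention is needed here: bond orders are Wiberg bond orders in the IAO basis and charges are IAO charges, at B3LYP-D3(BJ)/def2-SVP. The computed structure has C1-O4 with a bond order of 0.54 at the transition state and N6-C1 with a bond order of 0.69. In terms of progress, C1-O4 has covered 47% of the way to its product bond order, and N6-C1 has covered 27% of the way to its product bond order. The forecast that nitrogen-carbon bonding would be given up first does not hold: the forming bond is ahead. On average the two forming and breaking bonds stand at 37% of their change in bond order. As to where the saddle point lies along the path, the blind forecast that the transition state would be central does not hold: the transition state is early.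

What remains is the height of the climb. For the energies, unless something else is named, an energy here is an electronic energy at M06-2X/def2-TZVP on geometries from B3LYP-D3(BJ)/def2-SVP in the gas phase, and a barrier is counted from the minimum at the reactant end of the path. The step comes out with a -21.0 kcal/mol reaction energy in electronic energy between the minima at the two ends of the path at M06-2X/def2-TZVP//B3LYP-D3(BJ)/def2-SVP in the gas phase. The migration of C1 has a barrier of 31.7 kcal/mol in electronic energy above the minimum at the reactant end of the path at M06-2X/def2-TZVP//B3LYP-D3(BJ)/def2-SVP in the gas phase. The blind forecast of 32.0 kcal/mol for the barrier in electronic energy above the minimum at the reactant end of the path at M06-2X/def2-TZVP//B3LYP-D3(BJ)/def2-SVP in the gas phase lies 0.3 kcal/mol over the calculated value and counts as a hit.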